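`C[C:3](C)=[CH:7]O.N=[C:2]=[O:8]`

The bonds to be made, C3-C2 and C7-O8, and the double bonds to be given up, C3-C7 and C2-O8, stand in the reaction `C[C:3](C)=[CH:7]O.N=[C:2]=[O:8]>>[H]/N=[C:2]1/[O:8][C@@H:7](O)[C:3]1(C)C`. What changes in this step is this: a carbon-carbon bond forms, a carbon-oxygen bond forms, a carbon-carbon double bond becomes a single bond and a carbon-oxygen double bond becomes a single bond; the class of this step holds steps that start from two molecules, taken from a public data set and computed anew, that share one pattern of such changes with it. The class takes in which changing bonds share an atom and leaves out all else in a structure; in size the members go up to 10 non-hydrogen atoms. One reactant is an enol: C3 carries two methyl groups and a double bond to C7, and C7 carries a hydroxyl group and one hydrogen. The other reactant is isocyanic acid, whose central carbon C2 has one double bond to the oxygen O8 and another to a nitrogen bearing one hydrogen. Both molecules are neutral. The enol carbon C3 becomes bonded to the central carbon as C3-C2 forms, and the hydroxyl-bearing carbon C7 becomes bonded to the oxygen of the partner as C7-O8 forms. C3-C7 drops to a single bond, and C2-O8 drops to a single bond. At the saddle point C3, C2, O8 and C7 form a ring of four atoms. The product holds a new four-membered ring of three carbons and one oxygen. In that product, C3 is a quaternary carbon with its two methyl groups, C7 is a stereocentre drawn in one configuration, and C2 bears an exocyclic double bond to the nitrogen. Measured from the separated molecules, the two barriers share one level, B3LYP-D3(BJ)/def2-SVP, which also gave geometries and harmonic frequencies; each gas counts as ideal, 1 atm, 298.15 K; in this class two molecules meet at the saddle point. A free energy of activation holds more than the electronic barrier: the changes in zero-point energy and thermal enthalpy, and the entropy change times minus the temperature. The electronic barrier of this step, 37.7 kcal/mol, becomes 52.1 kcal/mol in free energy: the correction amounts to +14.4 kcal/mol. The entropy term alone comes to +13.5 kcal/mol: at the saddle point two molecules move as one unit, and free motion has turned into vibration. In the 181 steps counted for this class the median correction is +13.7 kcal/mol, four in five from +12.1 kcal/mol to +15.3 kcal/mol; this step's correction lies inside that range. Adding 13.7 kcal/mol to the electronic barrier of each of these steps gave the one in free energy to within 1.6 kcal/mol in at least four cases in five: the margin to keep. Checked on this step itself: 51.4 kcal/mol from the rule, 52.1 kcal/mol from the calculation, a distance of 0.7 kcal/mol, inside the margin.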